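`CO[C:3]1=[CH:2][CH2:5][S:6](=O)(=O)[CH2:8][CH:10]=[CH:4]1`

The bonds to be made and broken centre on C5-S6 and C8-S6 in `CO[C:3]1=[CH:2][CH2:5][S:6](=O)(=O)[CH2:8][CH:10]=[CH:4]1>>CO/[C:3]([CH:2]=[CH2:5])=[CH:4]/[CH:10]=[CH2:8].O=[S:6]=O`. As drawn, from left to right, this step is a cheletropic loss of sulfur dioxide from a 2,7-dihydrothiepine 1,1-dioxide to a hexa-1,3,5-triene whose middle double bond is cis along the chain. The reactant is a seven-membered ring of six carbon atoms and S6. S6 bears two oxygen atoms, each drawn with a double bond, and is flanked by the methylene carbons C5 and C8. The ring holds C2-C3 and C4-C10 as double bonds, linked through C3-C4. C3 carries the methoxy group, the one substituent on the carbon framework, while C2, C4 and C10 each carry one hydrogen. C5-S6 and C8-S6 break, and S6 departs with its two oxygen atoms as the second product. C5-C2 rises to a double bond, and C10-C8 rises to a double bond, which makes C5 and C8 the methylene ends of the chain. C2-C3 drops to a single bond, C4-C10 drops to a single bond, and C3-C4 rises to a double bond. The chain runs C5, C2, C3, C4, C10, C8, which places the methoxy group on one carbon of its middle double bond. No structure was relaxed in a solvent model: each such model acts on the gas-phase geometries as they are; the zero of every barrier is the reactant at its lowest located minimum; all barriers rest on electronic energies from B3LYP-D3(BJ)/def2-SVP. This step's barrier is 19.6 kcal/mol in the gas phase and 19.7 kcal/mol in a conductor-like polarizable continuum model of toluene: the change of medium shifts the barrier by +0.1 kcal/mol. Taking the 137 counted steps of the class together, this change of medium moves the barrier by +0.6 kcal/mol in the median; +0.1 kcal/mol to +0.8 kcal/mol covers eight of ten steps; this step, itself counted, lies at the lower edge of that span. As for a further step of this class, to get the barrier in the conductor-like model of toluene, add 0.6 kcal/mol to the one in the gas phase, plus or minus 0.5 kcal/mol, the farthest that the span runs from its median; the margin speaks of the shift alone and leaves open whether the continuum model is right; at 0.5 kcal/mol the margin is over half of the median's 0.6 kcal/mol: the rule says which way the barrier shifts rather than how far. Carried out on this step, the rule gives 19.6 kcal/mol plus 0.6 kcal/mol, that is 20.2 kcal/mol, beside 19.7 kcal/mol computed in the conductor-like model of toluene, so that 0.5 kcal/mol lies between the two, inside the margin; had nothing been added, only 0.1 kcal/mol would lie between the two: this step is served better without the rule. This step's gas-phase barrier is better taken from ωB97M-V/def2-TZVP, which on the same geometries gives 37.1 kcal/mol.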